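In `C[C:1](=[CH2:4])[C:2](C#N)=[N+:6]=[N-:5]>>C[C:1]1=[C:2](C#N)[N:6]=[N:5][CH2:4]1`, the bond to be made is C4-N5, and none is lost as drawn: C4-C1 and C2-N6 drop to single bonds and C1-C2 rises to a double bond. As drawn, from left to right, this step is a 1,5-electrocyclisation of a vinyldiazo compound to a 3H-pyrazole.

What sits at the reacting atoms of the reactant? C4 is a terminal methylene group. C1 bears a methyl group. C2 bears the cyano group and the diazo unit, in which N6 carries the formal positive charge and the terminal N5 the formal negative charge.

What is new in the product? It has a five-membered ring, closed where N5 now bears the methylene carbon C4, and the formal charges are gone.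

Counted from the reactant at its lowest located minimum: electronic energies, gas phase, geometries from B3LYP-D3(BJ)/def2-SVP throughout.

+1.1 kcal/mol: by so much this step's barrier moves from B3LYP-D3(BJ)/def2-SVP, 24.3 kcal/mol, to ωB97M-V/def2-TZVP, 25.4 kcal/mol.

In its class the 99 steps computed alike have a median move of +0.7 kcal/mol; eight of ten of those steps lie between -0.3 kcal/mol and +1.2 kcal/mol: this step lies inside that span.

The steps scatter around the class's median move, +0.7 kcal/mol, by more than its size, so mind the allowance first; what carries over to a next step computed alike is the barrier at B3LYP-D3(BJ)/def2-SVP plus the class's median, with an allowance of 1.0 kcal/mol, as an estimate of the barrier at ωB97M-V/def2-TZVP: eight of ten or more of the steps counted came within the allowance.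

The bare distance between this step's two barriers is 1.1 kcal/mol; adding the median gives 25.0 kcal/mol and leaves 0.4 kcal/mol: within the allowance.

This step is one of the 99 steps counted.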